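Two bonds carry this step: in `C[Si](C)(C)O/[CH:7]=[CH:5]/[CH2:6][SiH3:8]>>C[Si](C)(C)O[C@H:7]([CH:5]=[CH2:6])[SiH3:8]`, Si8-C7 forms and Si8-C6 breaks. As drawn, from left to right, this step is a 1,3-silyl shift of an allylsilane. The silyl group sits on C6, C7 bears the trimethylsilyloxy group, and C5 joins the two carbons. The drawing also asks for a change in the carbon frame: C6-C5 rises to a double bond and C5-C7 drops to a single bond.

What has to be known first? Is there any intermediate between the two ends? The path has a single stage. The saddle point has a single imaginary frequency of 456i cm-1.

How stretched are the two silicon-carbon contacts there? The optimised structure has Si8-C7 at 2.29 Å and Si8-C6 at 2.36 Å at the transition state. The starting bond is Si8-C6 at 1.90 Å at the reactant end of the path, and the finished one is Si8-C7 at 1.91 Å at the product end of the path.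

Lengths of two separate bonds need a common scale. The bond orders are of Wiberg's kind, in the IAO basis and the charges are IAO charges. How far has each bond come at the saddle point? The calculation finds an Si8-C7 bond order of 0.27 at the transition state and an Si8-C6 bond order of 0.24. Si8-C7 has covered 29% of the way to its product bond order, and Si8-C6 has covered 77% of the way to its product bond order. Which of the two has changed further? At the transition state, Si8-C7 is less advanced than Si8-C6. And the carbon frame? It shows a C6-C5 bond order of 1.24 at the transition state and a C5-C7 bond order of 1.25.

Where between reactant and product does this structure lie? The transition state is central.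

What happens to the charge on the migrating silicon? Si8 starts with a charge of 0.63 e on Si8 at the reactant end of the path and then has a charge of 0.73 e on Si8 at the transition state.

Now the energies, and a sceptic wants more than one functional. Unless something else is named, an energy here is a free energy (harmonic, 1 M) at B3LYP-D3(BJ)/def2-SVP in the gas phase, and a barrier is counted from the minimum at the reactant end of the path. How high is the saddle point? In the calculation, keeping the structures of the saddle point and of the minima on both sides as B3LYP-D3(BJ)/def2-SVP gave them, the barrier in free energy (harmonic, 1 M) above the minimum at the reactant end of the path in the gas phase is 55.9 kcal/mol at B3LYP-D3(BJ)/def2-SVP, 54.3 kcal/mol at M06-2X/6-311+G(d,p), 52.7 kcal/mol at M06-2X/def2-TZVP and 53.3 kcal/mol at PBE0-D3(BJ)/def2-SVP.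

Where does the step end? The path closes with a reaction energy in free energy (harmonic, 1 M) between the minima at the two ends of the path at B3LYP-D3(BJ)/def2-SVP in the gas phase that comes to 8.7 kcal/mol.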